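`COC(=O)O[C:6]1=[CH:5][C@@H:3](C)[O:2][C:4](=O)[CH2:9]1`

The ring of the reactant has six members: five carbons and one oxygen, O2. O2 is bonded on one side to C3, a stereocentre that carries a methyl group and one hydrogen, and on the other side to C4, the carbonyl carbon of the lactone. C4 is joined in turn to C9, a methylene group, and C9 to C6. C6 carries the methyl carbonate group through an oxygen atom and is doubly bonded to C5, a ring carbon with one hydrogen that closes the ring by its bond to C3. The two ring positions next to the double bond, C3 and C9, are thus the ones attached to the lactone unit: C3 through O2 and C9 through C4.

The step as drawn is `COC(=O)O[C:6]1=[CH:5][C@@H:3](C)[O:2][C:4](=O)[CH2:9]1>>COC(=O)O[C:6](/[CH:5]=[CH:3]/C)=[CH2:9].O=[C:4]=[O:2]`. The step drawn here, read from left to right, is a retro-hetero-Diels-Alder loss of carbon dioxide from a 3,6-dihydro-2-pyranone to a diene.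

Reading across the arrow, the ring loses two bonds: C9-C4 breaks and C3-O2 breaks. C4 leaves with O2 and its own carbonyl oxygen as carbon dioxide, and O2-C4 rises to a double bond. In the remaining chain, C9-C6 rises to a double bond, C5-C3 rises to a double bond, and C6-C5 drops to a single bond. This chain is a diene with a methylene end at C9 and a methyl-bearing end at C3; the methyl carbonate group stays on C6, and the stereocentre at C3 is gone.

Three questions stay open. Where on the path does the transition state lie? How high is it? And do C3-O2 and C9-C4 change together or one after the other?

The bond orders are of Wiberg's kind, in the IAO basis. Unless something else is named, an energy here is an electronic energy at B3LYP-D3(BJ)/def2-SVP in the gas phase, and a barrier is counted from the minimum at the reactant end of the path.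

The position of the transition state comes from how the bonds change along the path. The transition state lies at 52% of the stretch of the path in which the bonds change, and judged by how far the bond changes have come, the transition state is central. At that point the two ring bonds that are lost are the ones to look at, C9-C4 at the carbonyl carbon and C3-O2 at the ring oxygen. 52% into the stretch of the path in which the bonds change, the electronic energy at B3LYP-D3(BJ)/def2-SVP in the gas phase stands at 33.4 kcal/mol above the minimum at the reactant end of the path; C9-C4 is 1.72 Å long (bond order 0.67), C3-O2 is 2.23 Å long (0.24). The climb to this saddle point comes out as a 33.4 kcal/mol barrier in electronic energy above the minimum at the reactant end of the path at B3LYP-D3(BJ)/def2-SVP in the gas phase. Beside it stands a 39.1 kcal/mol barrier in electronic energy above the minimum at the reactant end of the path at ωB97M-V/def2-TZVP//B3LYP-D3(BJ)/def2-SVP in the gas phase.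

Which of the two ring bonds has come further at the saddle point? C3-O2 is further along than C9-C4 at the transition state. As for the sequence, along the path C3-O2 changes before C9-C4. C3-O2 reaches half of its change at 37% of the stretch of the path in which the bonds change, and C9-C4 reaches half of its change at 64% of that stretch. The path runs in one stage.

Beyond the saddle point, attention moves to the gaps that separate C4 and O2 from C9 and C3, the atoms that carbon dioxide leaves behind. 99% into the stretch of the path in which the bonds change, the electronic energy at B3LYP-D3(BJ)/def2-SVP in the gas phase stands at 16.1 kcal/mol above the minimum at the reactant end of the path; C9-C4 is 2.39 Å long (bond order 0.08), C3-O2 is 2.53 Å long (0.02). At 99% of that stretch the path is not yet at its end: the energy there lies 16.9 kcal/mol above the minimum at the product end of the path. The calculation gives a reaction energy in electronic energy between the minima at the two ends of the path at B3LYP-D3(BJ)/def2-SVP in the gas phase that comes to -0.8 kcal/mol.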